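Take the drawing as it stands: `O=[N+]([O-])/[CH:1]=[CH:7]/[CH:5]=[CH2:4].C/[CH:3]=[CH:6]/C=O>>C[C@H:3]1[CH2:4][CH:5]=[CH:7][C@@H:1]([N+](=O)[O-])[C@@H:6]1C=O`. C1 carries a nitro group, C6 a formyl group and C3 a methyl group, while C4 is a methylene end. Two bonds form, C4-C3 and C1-C6. A six-membered ring closes. C5-C7 rises to a double bond, while C4-C5 drops to a single bond, as do C7-C1 and C3-C6.

The step drawn here, read from left to right, is a Diels-Alder reaction.

The transition state in question is exo, with the formyl group s-cis to the C3-C6 double bond. How high should its barrier be, judging from structures alone? The forecaster reasoned that the nitro group drains the diene and that the formyl group drains the dienophile. The orbital match should then be weak, and the barrier should stand above that of the bare parent system. The methyl group on C3 should add a further cost. And what should the reaction release? The forecaster expected a strongly exothermic step from turning two pi bonds into two sigma bonds. It reasoned that eclipsing among the nitro, formyl and methyl groups would trim that gain. It reasoned that lost conjugation of the nitro and formyl groups would trim the gain too.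

A number needs its terms: unless something else is named, barriers are counted from the separated molecules and given in electronic energy, in the gas phase, at ωB97M-V/def2-TZVP//B3LYP-D3(BJ)/def2-SVP. How high does the calculation place the saddle point? It finds a barrier that comes to 18.9 kcal/mol above the separated molecules, in electronic energy at ωB97M-V/def2-TZVP//B3LYP-D3(BJ)/def2-SVP in the gas phase. The blind forecast of 26.0 kcal/mol for the barrier in electronic energy above the separated molecules at ωB97M-V/def2-TZVP//B3LYP-D3(BJ)/def2-SVP in the gas phase was 7.1 kcal/mol too high.

Is that the whole answer? Zero-point motion has to be asked about, and here the calculation arrives at a barrier that comes to 21.1 kcal/mol above the separated molecules, in electronic energy with zero-point energy at ωB97M-V/def2-TZVP//B3LYP-D3(BJ)/def2-SVP in the gas phase. The enthalpy of activation is the heat content of the saddle point minus that of the separated reactants, with the thermal motion and the pressure-volume term included. For this quantity, next comes a barrier that comes to 20.1 kcal/mol above the separated molecules, in enthalpy at ωB97M-V/def2-TZVP//B3LYP-D3(BJ)/def2-SVP in the gas phase. And free energy? Here the calculation yields a barrier that comes to 34.5 kcal/mol above the separated molecules, in free energy (harmonic, 1 atm) at ωB97M-V/def2-TZVP//B3LYP-D3(BJ)/def2-SVP in the gas phase. Does the treatment of the low modes matter? It leads to a barrier that comes to 35.1 kcal/mol above the separated molecules, in free energy (low modes after Grimme, 1 atm) at ωB97M-V/def2-TZVP//B3LYP-D3(BJ)/def2-SVP in the gas phase. The standard state remains to be checked, and the harmonic treatment yields a barrier that comes to 32.6 kcal/mol above the separated molecules, in free energy (harmonic, 1 M) at ωB97M-V/def2-TZVP//B3LYP-D3(BJ)/def2-SVP in the gas phase. With the low modes treated as well, the answer is a barrier that comes to 33.2 kcal/mol above the separated molecules, in free energy (low modes after Grimme, 1 M) at ωB97M-V/def2-TZVP//B3LYP-D3(BJ)/def2-SVP in the gas phase.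

Where does the step lead? The step shows a reaction energy of -34.3 kcal/mol between the minima at the two ends of the path, in electronic energy at B3LYP-D3(BJ)/def2-SVP in the gas phase. It also carries a reaction energy of -38.9 kcal/mol between the minima at the two ends of the path, in electronic energy at ωB97M-V/def2-TZVP//B3LYP-D3(BJ)/def2-SVP in the gas phase. The two sides show a reaction energy of -43.3 kcal/mol between the separate, relaxed molecules of the two sides, in electronic energy at ωB97M-V/def2-TZVP//B3LYP-D3(BJ)/def2-SVP in the gas phase. The blind forecast of -33.0 kcal/mol for the reaction energy in electronic energy between the separate, relaxed molecules of the two sides at ωB97M-V/def2-TZVP//B3LYP-D3(BJ)/def2-SVP in the gas phase was 10.3 kcal/mol too high.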